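`C[Si](C)(C)[C:3]#[N+:7][O-:5].C[C:1]#[C:8]Br>>C[Si](C)(C)[c:3]1[n:7][o:5][c:1](C)[c:8]1Br`

`Clc1cccc([C:3]#[N+:7][O-:5])c1.C[C:1]#[C:8]Br>>C[c:1]1[o:5][n:7][c:3](-c2cccc(Cl)c2)[c:8]1Br`

Taken from left to right as drawn, each of the two reactions is a 1,3-dipolar cycloaddition of a nitrile oxide to an alkyne.

The single change between the two reactions is the group on C3: a trimethylsilyl group in the trimethylsilyl member, a 3-chlorophenyl group in the 3-chlorophenyl member. On the left-hand side of each reaction stand two molecules. One is the nitrile oxide, a chain of C3, N7 and O5 with a triple bond C3-N7, a positive formal charge on N7 and a negative one on O5. The other is the alkyne, with a triple bond C8-C1, a bromine atom on C8 and a methyl group on C1. On the right-hand side of each reaction stands one molecule, with a ring of five atoms: C3, N7, O5, C1 and C8. It has two bonds that the left-hand side lacks, C3-C8 and O5-C1. The triple bonds C3-N7 and C8-C1 are gone: each stands in the ring as a double bond. The two formal charges are gone too. On both sides the changed group stands directly on C3, an atom whose bonds change. In the trimethylsilyl member silicon is the atom bound to C3; in the 3-chlorophenyl member a phenyl carbon is. The chlorine atom lies further off, on the phenyl ring, with one ring carbon between the carbon bearing it and the carbon bound to C3.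

Which member has the lower, that is the more negative, reaction energy is said only for differences above 1.0 kcal/mol; in the solvent model no structure is relaxed again: reactants and products stand as optimised in the gas phase; the four reaction energies are electronic energies, computed at B3LYP-D3(BJ)/def2-SVP; both reaction energies are defined alike: the difference between the separate, relaxed molecules of the two sides, with the left-hand side subtracted. In the gas phase the reaction energy of the trimethylsilyl member is -71.9 kcal/mol and that of the 3-chlorophenyl member -83.5 kcal/mol; the 3-chlorophenyl member's reaction energy is the lower of the two, by 11.6 kcal/mol. Taken in a conductor-like polarizable continuum model of acetonitrile, the reaction energy is -70.4 kcal/mol in the trimethylsilyl member's case and -81.8 kcal/mol in the 3-chlorophenyl member's: the 3-chlorophenyl member is lower in reaction energy by 11.4 kcal/mol. Subtracting the trimethylsilyl member's reaction energy from the 3-chlorophenyl member's gives the energy of a formal exchange: the 3-chlorophenyl member's reaction forwards, the trimethylsilyl member's backwards. The trimethylsilyl member's reaction energy shifts by +1.5 kcal/mol between the gas phase and the conductor-like model of acetonitrile; the 3-chlorophenyl member's shifts by +1.7 kcal/mol: the difference goes from -11.6 kcal/mol to -11.4 kcal/mol, a change of 0.2 kcal/mol. In this class, where 245 pairs of 172 reactions are counted, a reaction energy shifts by 2.1 kcal/mol in the median, a difference by 0.4 kcal/mol (sizes only); eight in ten differences change by 0.9 kcal/mol at most; for the 156 pairs that can be ranked in the gas phase, the ranking in the conductor-like model of acetonitrile is the same in 139, reversed in none and too close to call in 17; this pair is one of the pairs counted for the class. Given a further pair from this class, the difference in the gas phase serves as the estimate in the conductor-like model of acetonitrile, to within 0.9 kcal/mol eight times out of ten; of the 156 ranked pairs the ranking survives in 139; one reaction energy alone shifts by 2.1 kcal/mol in the median, at least double the 0.4 kcal/mol of a difference; the accuracy of the continuum model is not what these counts test. This pair's own difference changes by 0.2 kcal/mol between the two settings, within the rule's 0.9 kcal/mol; the ranking is the same both times: the 3-chlorophenyl member lies lower in the gas phase and in the conductor-like model of acetonitrile.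

How often such an estimate holds was counted on some computed cases of the class; for further cases it may hold less often.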